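On the drawing, a carboxamide group sits on one reacting carbon of the six-membered nitrogen ring and a hydrogen on the other, while the alkyne carries a hydrogen at one end and a methylene group leading to a chlorophenyl ring at the other: `NC(=O)[c:3]1nc[cH:5][n:9][n:1]1.Clc1ccc(C[C:8]#[CH:6])cc1>>NC(=O)[c:3]1nc[cH:5][c:8](Cc2ccc(Cl)cc2)[cH:6]1.[N:9]#[N:1]`. As drawn, from left to right, this step is a Diels-Alder reaction of a triazine or pyridazine with an alkyne in which dinitrogen leaves in the same kinetic step. From the saddle point the path followed at this level leads down to the aromatic ring and dinitrogen and passes the bicyclic adduct's geometry without stopping at a minimum. The ring partner `NC(=O)[c:3]1nc[cH:5][n:9][n:1]1` holds three ring nitrogens, with N1 and N9 bonded to each other. C3 carries the amide carbon and stands between N1 and the unlabelled ring nitrogen. C5 carries a hydrogen and stands between N9 and the unlabelled ring carbon. C3 and C5 face each other across the ring. The other partner, `[CH:6]#[C:8]Cc1ccc(Cl)cc1`, is a terminal alkyne: C6 bears its hydrogen and C8 bears the methylene group, and the chlorine stands para to that methylene group on the benzene ring. C3-C6 forms, joining the amide-bearing carbon to the hydrogen end of the alkyne. C5-C8 forms, joining the ring carbon that bears hydrogen to the alkyne carbon that bears the methylene group. C3-N1 and N9-C5 break, and N1 and N9 leave as `[N:9]#[N:1]`, where N1-N9 is a triple bond. The new ring, in `NC(=O)[c:3]1[cH:6][c:8](Cc2ccc(Cl)cc2)[cH:5]cn1`, is a pyridine with a single nitrogen, and C6-C8, the triple bond of the alkyne, becomes one of its ring bonds. Gas phase, electronic energies, barriers from the separated molecules; the geometries come from B3LYP-D3(BJ)/def2-SVP. The barrier of this step: 27.6 kcal/mol at B3LYP/def2-SVP; 16.1 kcal/mol at B3LYP-D3(BJ)/def2-SVP; the move, -11.5 kcal/mol. The median move among 296 steps of its class computed alike is -10.0 kcal/mol; between -11.9 kcal/mol and -8.5 kcal/mol fall eight of ten moves: this step lies inside that span. Take what B3LYP/def2-SVP gives for the barrier of a next step computed alike, add the class's median, and the result estimates the B3LYP-D3(BJ)/def2-SVP barrier within an allowance of 1.9 kcal/mol: no fewer than eight of ten counted steps lay within the allowance. The bare distance between this step's two barriers is 11.5 kcal/mol; the median puts the sum at 17.6 kcal/mol, a distance of 1.5 kcal/mol: within the allowance. This step does not belong to the 296 steps counted.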